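`C[CH2:2][CH2:5][NH:4][CH2:7]N`

Two groups sit on the secondary amine nitrogen N4 of the open-chain reactant `C[CH2:2][CH2:5][NH:4][CH2:7]N`: a propyl chain, attached through its methylene carbon C5, and an aminomethyl group, attached through C7. The step as drawn is `C[CH2:2][CH2:5][NH:4][CH2:7]N>>N[CH-:7][NH+:4]=[CH2:5].C[CH3:2]`. What is called its class here: steps of two public data sets, computed anew, whose bonds form, break and change in order between the same elements and in the same pattern as this one's.

C7 stands between two nitrogens: it bears N4, a primary amino group and two hydrogens, one of which is H7. N4 bears one hydrogen of its own. C5 carries two hydrogens and is joined to C2, the central carbon of the propyl chain, which carries two hydrogens and the terminal methyl group. The atoms that take part therefore form an unbranched chain from C7 through N4 and C5 to C2, with H7 on the C7 end of it.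

One molecule gives two in this step. Two bonds break and one forms: the carbon-carbon bond C5-C2 breaks, C7-H7 breaks, and C2-H7 forms as a new bond, with H7 passing from C7 to C2. At the saddle point, the reacting atoms H7, C2, C5, N4 and C7 form a ring of five atoms.

The fragment that leaves is ethane, `C[CH3:2]`, in which C2 now bears the former H7 beside its methyl group. In the other product, `[CH2:5]=[NH+:4][CH-:7]N`, C5-N4 rises to a double bond, and C5 is a methylene end. N4 bears a formal positive charge and C7 a formal negative charge, with its amino group and one hydrogen, so this molecule is neutral overall. C7-N4 is drawn as a single bond on both sides of the arrow.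

Gas phase, electronic energies, barriers from the minimum at the reactant end of the path; the geometries come from B3LYP-D3(BJ)/def2-SVP. This step's barrier reads 80.5 kcal/mol at B3LYP/def2-SVP and 79.8 kcal/mol at B3LYP-D3(BJ)/def2-SVP, a move by -0.7 kcal/mol. The class's own record, 48 steps computed alike: a median move of -0.2 kcal/mol, eight of ten from -0.7 kcal/mol to +0.2 kcal/mol: this step lies at the lower edge of that span. The class's median move, -0.2 kcal/mol, is small: what counts on a next step of this class computed alike is the allowance: the barrier at B3LYP/def2-SVP with the median added came within 0.5 kcal/mol of the barrier at B3LYP-D3(BJ)/def2-SVP in eight of ten or more of these steps. For this step the sum is 80.3 kcal/mol and the barrier at B3LYP-D3(BJ)/def2-SVP 79.8 kcal/mol: 0.5 kcal/mol apart, within the allowance; taken as it is, the barrier at B3LYP/def2-SVP misses that at B3LYP-D3(BJ)/def2-SVP by 0.7 kcal/mol; this step is itself among the 48 steps counted.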